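How high is the barrier of this step, and how far does the number differ from one level of theory to another?

Let us begin with the drawing, before any energy comes in: `FC(F)(F)c1ccc([C:3]#[N+:6][CH2-:7])cc1.CN(C)[C:9]#[N:5]>>CN(C)[C:9]1=[N:5][CH2:7][N:6]=[C:3]1c1ccc(C(F)(F)F)cc1`. Look at what sits on each reacting atom. In the left partner, C3 carries a benzene ring, and that ring bears a trifluoromethyl group para to C3. C3 is joined to N6, which has a formal positive charge, and N6 is joined to C7, a methylene end with a formal negative charge. In the right partner, C9 carries a dimethylamino group and is joined to N5, the nitrogen of the cyano group.

Now match the ends. The chain C3, N6, C7 has two ends, and the cyano group has two ends as well. Two bonds form, C3-C9 and C7-N5. C9-N5 and C3-N6 are each drawn triple on the left and double on the right. The product has a ring of five atoms, and the dimethylamino group and the benzene ring stay on it as substituents.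

The step drawn here, read from left to right, is a 1,3-dipolar cycloaddition of a nitrile ylide to a cyano group.

The drawing names the atoms, and the height of the barrier has to come from a calculation. The saddle point and the minima on both sides of it were optimised at B3LYP-D3(BJ)/def2-SVP, and every other level here is a single point on those geometries. The level is B3LYP-D3(BJ)/def2-SVP in the gas phase, the energies are given in electronic energy and a barrier is counted from the complex of the two partners, unless something else is named.

So there are two open questions. How high is the saddle point at the level of the geometries? And what does each single point give for the same structures?

Start where the geometries were found: the calculation gives a barrier of 16.2 kcal/mol in electronic energy above the complex of the two partners at B3LYP-D3(BJ)/def2-SVP in the gas phase. The single point that keeps the basis set of the geometries yields a barrier of 17.9 kcal/mol in electronic energy above the complex of the two partners at ωB97X-D/def2-SVP//B3LYP-D3(BJ)/def2-SVP in the gas phase. A second single point, with another basis set, yields a barrier of 17.4 kcal/mol in electronic energy above the complex of the two partners at ωB97X-D/def2-TZVP//B3LYP-D3(BJ)/def2-SVP in the gas phase. The third one carries a barrier of 17.2 kcal/mol in electronic energy above the complex of the two partners at ωB97X-D/6-311+G(d,p)//B3LYP-D3(BJ)/def2-SVP in the gas phase.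

Now take the two ends of the path, in the same order of levels. The step comes out with a reaction energy of -57.2 kcal/mol in electronic energy between the minima at the two ends of the path at B3LYP-D3(BJ)/def2-SVP in the gas phase. The first single point assigns it a reaction energy of -65.6 kcal/mol in electronic energy between the minima at the two ends of the path at ωB97X-D/def2-SVP//B3LYP-D3(BJ)/def2-SVP in the gas phase. The second one has a reaction energy of -62.5 kcal/mol in electronic energy between the minima at the two ends of the path at ωB97X-D/def2-TZVP//B3LYP-D3(BJ)/def2-SVP in the gas phase. The third one has a reaction energy of -63.0 kcal/mol in electronic energy between the minima at the two ends of the path at ωB97X-D/6-311+G(d,p)//B3LYP-D3(BJ)/def2-SVP in the gas phase.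

That leaves your question of how far the barrier differs, level against level. Take each single point against the level of the geometries. For the single point with the same basis set, from B3LYP-D3(BJ)/def2-SVP to ωB97X-D/def2-SVP//B3LYP-D3(BJ)/def2-SVP the barrier, counted from the complex of the two partners, rises by 1.7 kcal/mol; both barriers are in electronic energy in the gas phase. Counted the same way, from B3LYP-D3(BJ)/def2-SVP to ωB97X-D/def2-TZVP//B3LYP-D3(BJ)/def2-SVP the barrier, counted from the complex of the two partners, rises by 1.2 kcal/mol; both barriers are in electronic energy in the gas phase. For the third single point, from B3LYP-D3(BJ)/def2-SVP to ωB97X-D/6-311+G(d,p)//B3LYP-D3(BJ)/def2-SVP the barrier, counted from the complex of the two partners, moves by 1.0 kcal/mol: the two values count as about the same; both barriers are in electronic energy in the gas phase.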